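Notes to self on `C/[N+:1]([CH2-:3])=[CH:9]/[C:2](C)=O.C[CH:6]=[CH2:8]>>C[N:1]1[CH2:3][CH2:8][C@H:6](C)[C@H:9]1[C:2](C)=O`, read straight off the drawing. C9 carries an acetyl group through C2, plus one hydrogen, and a double bond joins it to N1, which carries a methyl group and the formal positive charge. N1 also carries C3, a methylene end with the formal negative charge. In the alkene, C6 carries a methyl group and one hydrogen, and C8 is the methylene end of the double bond. The step drawn here, read from left to right, is a 1,3-dipolar cycloaddition of an azomethine ylide to an alkene. Two bonds form: C9-C6 joins the acetyl-bearing carbon of the ylide to the methyl-bearing carbon of the alkene, and C3-C8 joins the two methylene ends. C6-C8 drops to a single bond, the double bond at N1 is lost as well, and neither formal charge remains. The new ring has five members: N1, C3, C8, C6 and C9. In it C9 bears the acetyl group and a hydrogen, C6 the methyl group and a hydrogen, C3 and C8 two hydrogens each, and N1 its methyl group as a neutral amine nitrogen. C6 and C9 are neighbouring stereocentres, as drawn. B3LYP-D3(BJ)/def2-SVP, gas phase, for energies, geometries and harmonic frequencies alike; in this class two molecules meet at the saddle point, and both barriers count from the separated molecules. The energy that vibrations keep at absolute zero, the zero-point energy, differs between starting point and saddle point: that difference is added to the electronic barrier. With zero-point energy the barrier of this step reads 4.3 kcal/mol, in electronic energy 2.7 kcal/mol: they differ by the correction, +1.6 kcal/mol. Four in five corrections among 170 counted steps of this class fall between +1.1 kcal/mol and +1.9 kcal/mol; the median is +1.5 kcal/mol; the step told here lies inside that range. Add 1.5 kcal/mol to a further step's electronic barrier to estimate its barrier with zero-point energy; of the class's counted steps at least four in five lay within the margin, 0.4 kcal/mol. This step's own sum, 4.2 kcal/mol, misses the computed 4.3 kcal/mol by 0.1 kcal/mol: inside the margin.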